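Which groups sit at the reacting atoms of `C=[C:4]=[C:3](O)/[N:2]=[CH:5]\C>>C=[C:4]1[N:2]2[C:3]1(O)[CH:5]2C`? C3 bears a hydroxyl group, C4 is double-bonded to a terminal methylene carbon, and C5 bears a hydrogen and a methyl group. A carbon-carbon bond forms, a carbon-nitrogen bond forms, a carbon-carbon double bond becomes a single bond and a carbon-nitrogen double bond becomes a single bond: this pattern the step shares with the other members of its class, steps that start from one molecule, all from a public data set, all recomputed at one level. The class takes in which changing bonds share an atom and leaves out all else in a structure; in size the members go up to 9 non-hydrogen atoms.

What is the reactant? `C=[C:4]=[C:3](O)/[N:2]=[CH:5]\C` is one open chain, an allene joined to an imine. C4 is the central carbon of the allene and C3 is its substituted end, bonded to both oxygen and nitrogen. A single bond links C3 to N2, the imine nitrogen, and C5 is the imine carbon.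

Which bonds change? C3-C5 forms, linking the two carbons that flank N2. N2-C4 forms, joining the nitrogen to the central allene carbon. C3-C4 drops to a single bond, and C5-N2 drops to a single bond.

What is new in the product? `C=[C:4]1[N:2]2[CH:5](C)[C:3]12O` is bicyclic, built from two three-membered rings that share one bond. One ring holds C3, C4 and N2, the other holds C3, C5 and N2, and the shared bond is N2-C3. N2 now bears three carbons, C3 bears two carbons, the nitrogen and the hydroxyl oxygen, and C4 bears its exocyclic methylene group.

In this class one molecule passes through the saddle point; its barriers here are measured from the minimum at the reactant end of the path, at B3LYP-D3(BJ)/def2-SVP, gas phase, on that level's own geometries and harmonic frequencies. A barrier with zero-point energy is the electronic barrier plus the change in the energy that vibrations retain at absolute zero. In electronic energy the barrier is 60.0 kcal/mol, with zero-point energy 58.2 kcal/mol: this step's correction comes to -1.8 kcal/mol. -1.9 kcal/mol is the median correction over 77 of the class's steps, and -2.8 kcal/mol to -0.5 kcal/mol holds four in five of them; the step told here lies inside that range. With 1.9 kcal/mol taken off, the electronic barrier met the barrier with zero-point energy within 1.4 kcal/mol in at least four of five counted steps; the same serves for a further step of the class. 60.0 kcal/mol less 1.9 kcal/mol leaves 58.1 kcal/mol; computed: 58.2 kcal/mol; the gap, 0.1 kcal/mol, lies inside the margin.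

How often such an estimate holds was counted on some computed cases of the class; for further cases it may hold less often.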